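`[H]/N=[CH:3]/[CH2:6][N:1](N)[NH2:8]`

Bonds to make and break, by label: N8-C3, C6-C3, N1-N8 and C6-N1, all in this reaction: `[H]/N=[CH:3]/[CH2:6][N:1](N)[NH2:8]>>N[N:1]=[CH2:6].[H]/N=[CH:3]/[NH2:8]`. A carbon-nitrogen bond forms, a carbon-carbon bond breaks, a nitrogen-nitrogen bond breaks and a carbon-nitrogen single bond becomes a double bond: this pattern the step shares with the other members of its class, steps that start from one molecule, all from a public data set, all recomputed at one level. The sorting looks at the changing bonds and at which of them share an atom, at nothing beyond in the molecule; the members hold up to 9 non-hydrogen atoms.

The reactant is one open chain with no ring in it. C3 is an imine carbon: it carries one hydrogen, a double bond to an unlabelled nitrogen with a hydrogen of its own, and a single bond to C6. C6 is a methylene carbon, with two hydrogens, and its other heavy neighbour is N1. N1 has no hydrogen; its three single bonds go to C6, to N8 and to a second amino nitrogen, unlabelled. N8 is an amino nitrogen with two hydrogens, and N1 is its only heavy neighbour. C6-C3 and N1-N8 are the two bonds that break, both single as drawn. In the reactant, N8 and C3 are linked only through N1 and C6. At the saddle point the reacting atoms form a ring of four atoms, in the sequence C3, C6, N1, N8. One molecule gives two. The new double bond C6-N1 makes a methylene hydrazone, with N1 now bearing two bonds' worth of link to C6. The new bond N8-C3 makes formamidine, with C3 now bearing N8 as its amino group.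

One level throughout, B3LYP-D3(BJ)/def2-SVP, gas phase, geometries and harmonic frequencies included; in this class one molecule passes through the saddle point; each barrier is taken from the minimum at the reactant end of the path. Zero-point energy is what a molecule's vibrations keep at absolute zero; a barrier takes in its change from starting point to saddle point. The electronic barrier of this step, 58.5 kcal/mol, becomes 56.1 kcal/mol with zero-point energy: the correction amounts to -2.4 kcal/mol. Among 55 steps of this class the correction runs from -3.9 kcal/mol to -1.9 kcal/mol in four cases of five, with -3.0 kcal/mol as its median; the step told here lies inside that range. Taking 3.0 kcal/mol off the electronic barrier of each of these steps gave the one with zero-point energy to within 1.1 kcal/mol in at least four cases in five: the margin to keep. For this step the median correction gives 55.5 kcal/mol, the computed barrier 56.1 kcal/mol: a gap of 0.6 kcal/mol, inside the margin.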